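The forecaster's first thought on seeing `c1(ccc2c(ccnc2)c1)C(N[C@H](C1CCNCC1)c1cn[c:8]([Cl:6])c(Cl)c1)=O.C[S-:1]>>c1([c:8](ncc([C@@H](C2CCNCC2)NC(=O)c2cc3ccncc3cc2)c1)[S:1]C)Cl.[Cl-:6]` was that C8 should be well activated. What happens here is an attack of an anion on an aromatic carbon that bears a halogen. The ring that holds C8 has six atoms, one of them nitrogen, and it bears chlorine at C8 and at the carbon beside it. The methanethiolate carries a formal negative charge on S1, and the amide nitrogen is bonded to the carbon attached to that ring.

The forecaster reasoned that the ring nitrogen could take up negative charge on attack at C8. It reasoned that the neighbouring chlorine should add inductive withdrawal and help to stabilise that charge. The thiolate sulfur was thought to be soft, polarisable and only moderately basic, so it should be a less aggressive nucleophile in the gas phase than an oxygen anion. Chloride should be a good leaving group, and the addition adduct should be shallow or absent. The forecaster pictured a single transition state with both bond changes fairly synchronous. It expected C8-Cl6 to be stretched there, and C8-S1 should stand longer than in the product. The forecaster reasoned that the thiolate would find the amide hydrogen and other polarised hydrogens, and that these weak contacts should bind the two partners strongly. It argued that sulfur would have to give up much of that binding to reach C8, and that this should push the barrier up. The forecaster judged that good ring activation, a well-bound pair and a moderate nucleophile should be balanced in one estimate of the barrier.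

The origin of both energies and geometries is OrbMol v2, a neural network potential. The zero is the complex of the two partners, with gas-phase electronic energy. Across the step, the calculation yields a reaction energy of -39.4 kcal/mol between the two end minima, where the products stay together as one complex. The climb comes out as a barrier of 6.7 kcal/mol. The blind forecast of 20.0 kcal/mol for the barrier proved 13.3 kcal/mol too high. The start is one located arrangement of the partners, in one conformer, which need not be the lowest.

C8-S1 forms and C8-Cl6 breaks in this step. GFN2-xTB gave both the charges and the Wiberg bond orders. The sulfur side comes next. The optimised geometries have C8-S1 at 1.77 Å at the product end of the path and a C8-S1 distance of 2.44 Å at the saddle. The forecast of 2.15 Å for C8-S1 proved 0.29 Å too short. That saddle point also carries a bond order of 0.34 for C8-S1. On the chlorine side, the saddle point has a bond order of 0.93 for C8-Cl6. The geometries show C8-Cl6 of length 1.73 Å in the path's first minimum and a C8-Cl6 distance of 1.77 Å at the transition state. The guess of 2.05 Å for C8-Cl6 turned out 0.28 Å too long. The two bond changes proved less synchronous than forecast, with C8-S1 partly formed at the saddle while C8-Cl6 is almost intact. The potential mimics ωB97M-V in def2-TZVPD. To match DFT on similar steps, the energy of the saddle point was lowered by three tenths of a kcal/mol.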